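When `c1ccc([N-:7][N+:9]#[CH:1])cc1` meets `CC(=O)N[CH:3]=[CH2:8]`, which of the two alkene carbons ends up bonded to the nitrogen that carries the phenyl ring?

Let us put what we have on the board. In the first molecule the phenyl ring is bonded to N7, which bears a formal negative charge. N7 is bonded to N9, which bears a formal positive charge, and N9 is triple-bonded to C1. The two ends of this three-atom chain are C1 and N7. In the second molecule C3 carries the amide nitrogen, and C8 is the methylene end of the double bond. Two new bonds have to join these two pieces end to end, and there are exactly two ways to pair the ends.

We write one pairing out in full: `c1ccc([N-:7][N+:9]#[CH:1])cc1.CC(=O)N[CH:3]=[CH2:8]>>CC(=O)N[C@@H:3]1[N:7](c2ccccc2)[N:9]=[CH:1][CH2:8]1`. Here C1-C8 forms and N7-C3 forms, giving `CC(=O)N[C@H:3]1[CH2:8][CH:1]=[N:9][N:7]1c1ccccc1`. The carbon with the amide nitrogen ends up on N7, and the name of this route is the substituted carbon at nitrogen path. The other pairing crosses the ends: C1-C3 forms and N7-C8 forms, giving `CC(=O)N[C@@H:3]1[CH:1]=[N:9][N:7](c2ccccc2)[CH2:8]1`, and its name is the substituted carbon at carbon path. Each product as drawn holds a ring of five atoms, made of C1, N9, N7, C3 and C8. In both products C1-N9, drawn triple in the reactant, is drawn double, and C3-C8, drawn double in the reactant, is drawn single.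

Before we read anything off the saddle points, we fix our terms: the bond orders are of Wiberg's kind, in the IAO basis and the charges are IAO charges, at B3LYP-D3(BJ)/def2-SVP.

So what is open? How far apart are the reacting atoms at each saddle point? How high is each barrier, counted from the same pair of separated molecules? And what differs, atom by atom, between the two saddle points?

In each saddle point the reacting atoms form a ring of five atoms. We bring the two molecules together in the pairing that puts C3 on N7, and the optimised structure has lengths of 2.29 Å for C1-C8 and 2.64 Å for N7-C3 at the transition state of the substituted carbon at nitrogen path. The crossed pairing, with C3 on C1, has lengths of 2.23 Å for C1-C3 and 2.41 Å for N7-C8 at the transition state of the substituted carbon at carbon path. Where do these two structures stand on the way from reactants to products? The transition state is early in both paths.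

Now we turn to the energies. Energies are given in electronic energy at ωB97M-V/def2-TZVP//B3LYP-D3(BJ)/def2-SVP in the gas phase and a barrier is counted from the separated molecules, unless something else is named. How high is each barrier, then? From the substituted carbon at nitrogen path to the substituted carbon at carbon path the barrier in electronic energy above the separated molecules at ωB97M-V/def2-TZVP//B3LYP-D3(BJ)/def2-SVP in the gas phase goes up by 4.6 kcal/mol, from 3.2 kcal/mol to 7.8 kcal/mol. For the fork as we drew it, the substituted carbon at nitrogen path is favoured over the substituted carbon at carbon path, of the paths computed.

With those barriers on the board, we return to the saddle points and read the atoms at the ends of each new bond. The pair making the carbon-carbon bond carries -0.13 e on C1 at the transition state of the substituted carbon at nitrogen path and -0.34 e on C8. The pair making the bond to nitrogen carries -0.22 e on N7 and -0.02 e on C3. Now the crossed pairing: its carbon-carbon pair carries -0.11 e on C1 at the transition state of the substituted carbon at carbon path and -0.05 e on C3. Its remaining pair carries -0.20 e on N7 and -0.31 e on C8.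

And the two rings at the end of the fork? The reaction energy in electronic energy between the separate, relaxed molecules of the two sides at ωB97M-V/def2-TZVP//B3LYP-D3(BJ)/def2-SVP in the gas phase on the substituted carbon at nitrogen path, -69.5 kcal/mol, is lower than that on the substituted carbon at carbon path, -64.6 kcal/mol.

Finally we set the two saddle points side by side once more: the barrier in electronic energy above the separated molecules at B3LYP-D3(BJ)/def2-SVP in the gas phase on the substituted carbon at carbon path, 5.0 kcal/mol, is higher than that on the substituted carbon at nitrogen path, -1.6 kcal/mol.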